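The question is which bonds change in the step `CC(C)(c1cccc(C(F)(F)F)c1)[CH:4]=[O+:1][BH3-:2]>>CC(C)(c1cccc(C(F)(F)F)c1)[CH2:4][O:1][BH2:2]` and how high its barrier comes out.

C4 is the carbonyl carbon of the reactant: it carries one hydrogen, is doubly bonded to O1 and is singly bonded to a quaternary carbon. That quaternary carbon bears two methyl groups and a phenyl ring, and the ring carries a trifluoromethyl group meta to the quaternary carbon. On the other side of the carbonyl group, O1 bears a formal positive charge and is singly bonded to B2. B2 bears a formal negative charge and three hydrogens, and H2 is one of these three.

Now the product, `[BH2:2][O:1][CH2:4]C(C)(C)c1cccc(C(F)(F)F)c1`. Its B2 has two hydrogens and no formal charge, O1 is singly bonded to both B2 and C4, and C4 carries two hydrogens, the former H2 among them, beside the quaternary carbon. Both ends of the step are a single molecule, so H2 passes within it, from B2 to C4. These two atoms are both bonded to O1, which links them in both drawings. H2-C4 forms, B2-H2 breaks, and C4-O1 drops to a single bond. B2-O1 is drawn as a single bond on both sides. Counting neighbours makes the same point: C4 has three in the reactant and four in the product, B2 has four in the reactant and three in the product, and O1 has two in each. The formal charges on O1 and B2 are absent from the product as drawn. The methyl groups, the phenyl ring and the trifluoromethyl group are drawn alike on both sides, and none of their bonds changes. One hydrogen transfer within one molecule is therefore the whole step as drawn, and what remains is its height.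

Energies are electronic, at B3LYP-D3(BJ)/def2-SVP; the barrier is counted from the minimum at the reactant end of the path; each number in a solvent rests on single points at the gas-phase geometries and is set against the gas phase; 0.5 kcal/mol or less counts as about the same. For this transfer of H2, the calculation finds a barrier of 15.0 kcal/mol in the gas phase. For acetonitrile, the conductor-like model raises the barrier by 3.3 kcal/mol; SMD raises it by 3.9 kcal/mol. For toluene, the conductor-like model raises the barrier by 1.9 kcal/mol; SMD raises it by 1.8 kcal/mol. In the conductor-like model the barrier comes out 1.4 kcal/mol higher in acetonitrile than in toluene. Charges are IAO charges. The named atoms are the carbonyl carbon C4, its oxygen O1, the boron B2 and the transferred hydrogen H2; at them H2-C4 forms, B2-H2 breaks and C4-O1 drops to a single bond, with B2-O1 drawn as a single bond on both sides. Signs aside, the named atoms bear 0.15 e more charge at the transition state than at the reactant end of the path. Take 100 steps computed alike whose named atoms bear over 0.10 e more charge, signs aside, at the transition state: acetonitrile in the conductor-like model lowers the barrier in 62 of them, leaves it about the same in 21 and raises it in 17; this step is among the 17 with the higher barrier; in SMD acetonitrile raises this step's barrier.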